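Faced with `O=C(C[C@H](N)[C@@H]1[C@@H](C1)[NH2+:9][C@@](OC(C)(C)C)([O-:2])Oc1ccccc1)NN(C)CC(=O)O.c1c[nH:6][c:4](=[O:1])cc1>>[C@]([NH:9][C@@H]1C[C@@H]1[C@@H](N)CC(NN(CC(=O)O)C)=O)(Oc1ccccc1)([OH:2])OC(C)(C)C.[OH:1][c:4]1[n:6]cccc1`, the forecaster thought of the pyridone as a carrier of two protons between two sites of the substrate. The step is a proton relay by way of 2-pyridone which converts a zwitterionic tetrahedral adduct into the neutral form.

As drawn, the central carbon of the substrate bears a phenoxy group, a tert-butoxy group, the anionic oxygen O2 and the positively charged nitrogen N9, which carries H9. The pyridone carries H6 on its ring nitrogen N6 and has O1 double-bonded to C4. On the right of the reaction, O2 bears the former H6 and O1 bears the former H9, and O1-C4 falls to a single bond. Two bonds form, O2-H6 and H9-O1, and two break, N9-H9 and N6-H6. The rest of the substrate, with its three-membered ring and its carboxylic acid group, carries none of these bonds.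

The forecaster reasoned that separated charges on nearby atoms should cost a great deal of energy. It concluded that neutralising them should release energy strongly. A strongly favourable transfer between atoms held close together should have an early transition state. The heavy atoms should need to move only slightly. The forecaster inferred a value for the barrier from these points.

For the geometry, the forecaster judged that O2 should be by far the strongest base present. It argued that H6 on N6 should be fairly acidic. H6 should therefore run ahead of H9 and should sit close to O2 at the saddle point. The forecaster pictured a deprotonated ring whose O1 would then be basic enough to pull H9 from N9. The forecaster expected the N9-H9 bond to be clearly stretched but less advanced, and it expected the forming O2-H6 bond to be short.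

The energies and coordinates rest on OrbMol v2 (a neural network potential). The scale is gas-phase electronic energy, from the minimum at the start of the path, unless noted; at the start of the path the molecules form one complex. For the relay as drawn, the computation shows a 4.5 kcal/mol barrier. The blind forecast of 3.0 kcal/mol for the barrier was 1.5 kcal/mol too low. On the energy of the step itself, the computed result is a reaction energy that comes to -2.6 kcal/mol from the first minimum to the last, with the products together as one complex. The barrier comes from a single starting conformer.

Now the geometry, beginning with the proton on the ring nitrogen. The bond it leaves shows N6-H6 at 1.05 Å at the reactant end and an N6-H6 distance of 1.35 Å in the transition state. On the receiving oxygen, the optimised structures have O2-H6 at 0.99 Å in the path's last minimum and an O2-H6 distance of 1.15 Å at the transition state. The guess of 1.15 Å for O2-H6 turned out right to the printed digit.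

GFN2-xTB yielded the Wiberg bond orders. For this proton the saddle point carries a bond order of 0.51 for O2-H6 at the saddle point and a bond order of 0.35 for N6-H6.

The other proton is H9. N9 carries it on the left of the reaction and O1 on the right. The bonds on this side of the ring show a bond order of 0.21 for H9-O1 and a bond order of 0.67 for N9-H9. The carbon-oxygen bond of the pyridone has a bond order of 1.38 for O1-C4. For the contact between H9 and the pyridone oxygen, the computed structures give H9-O1 at 1.00 Å at the product end of the path and an H9-O1 distance of 1.46 Å at the transition state. O2-H6 at the saddle, 1.15 Å, is shorter than H9-O1, 1.46 Å.

That leaves the bond between N9 and H9, with N9-H9 at 1.05 Å at the path's reactant end and an N9-H9 distance of 1.11 Å in the transition structure. The forecast of 1.20 Å for N9-H9 came out 0.09 Å too long. The potential aims to copy ωB97M-V with def2-TZVPD. The energy of the saddle point was lowered by three tenths of a kcal/mol, a correction fitted to DFT on steps of this kind.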